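Here is the step I have to read: `CC[CH:2]=[C:8]=O.FC(F)(F)c1cccc([CH:7]=[O:4])c1>>CC[C@H:2]1[C:8](=O)[O:4][C@H:7]1c1cccc(C(F)(F)F)c1`.

Two bonds have to be made, C2-C7 and C8-O4. C2-C8 drops to a single bond. C7-O4 drops to a single bond. C2 carries the ethyl group and C8 carries the exocyclic oxygen. C7 is the aldehyde carbon on the aryl ring with the trifluoromethyl group, and O4 is its oxygen. Following the new links around, I get a ring of four atoms in the product: C2, C8, O4 and C7. As drawn, from left to right, this step is a [2+2] cycloaddition of a ketene with a carbonyl compound to a beta-lactone.

The saddle point and the minima on both sides were optimised at B3LYP-D3(BJ)/def2-SVP in the gas phase. Every other level here is a single point on those structures. I have two questions. How high is the barrier at each level? How far apart do the levels put it? One convention comes before any energy: what follows is electronic energy at B3LYP-D3(BJ)/def2-SVP in the gas phase wherever nothing else is named, with each barrier counted from the complex of the two partners.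

I take the shifts now, and I sort the levels by their names, one functional after another, one basis set after another. I start with the names that share their stem with the geometry's own level. In electronic energy in the gas phase, the change from B3LYP-D3(BJ)/def2-SVP to B3LYP/def2-SVP//B3LYP-D3(BJ)/def2-SVP moves the barrier, counted from the complex of the two partners, by 0.4 kcal/mol, which counts as about the same. Now the other basis set on that stem. In electronic energy in the gas phase, the change from B3LYP-D3(BJ)/def2-SVP to B3LYP-D3(BJ)/def2-TZVP//B3LYP-D3(BJ)/def2-SVP moves the barrier, counted from the complex of the two partners, by 0.7 kcal/mol, which counts as about the same.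

Next on my list is a new name, with two basis sets. In electronic energy in the gas phase, the change from B3LYP-D3(BJ)/def2-SVP to M06-2X/6-311+G(d,p)//B3LYP-D3(BJ)/def2-SVP raises the barrier, counted from the complex of the two partners, by 3.5 kcal/mol. Then its second basis set. In electronic energy in the gas phase, the change from B3LYP-D3(BJ)/def2-SVP to M06-2X/def2-TZVP//B3LYP-D3(BJ)/def2-SVP raises the barrier, counted from the complex of the two partners, by 2.7 kcal/mol.

One name remains. In electronic energy in the gas phase, the change from B3LYP-D3(BJ)/def2-SVP to ωB97X-D/def2-SVP//B3LYP-D3(BJ)/def2-SVP raises the barrier, counted from the complex of the two partners, by 3.7 kcal/mol.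

That settles the shifts, and I move on to the barriers themselves. I write them down in the same order, with the geometry's own level at the head. Keeping the structures of the saddle point and of the minima on both sides as B3LYP-D3(BJ)/def2-SVP gave them, the barrier in electronic energy above the complex of the two partners in the gas phase is 25.4 kcal/mol at B3LYP-D3(BJ)/def2-SVP, 25.8 kcal/mol at B3LYP/def2-SVP, 26.1 kcal/mol at B3LYP-D3(BJ)/def2-TZVP, 28.9 kcal/mol at M06-2X/6-311+G(d,p), 28.1 kcal/mol at M06-2X/def2-TZVP and 29.1 kcal/mol at ωB97X-D/def2-SVP.

What about the two ends of the path? I keep my order here too. I begin with a -23.9 kcal/mol reaction energy in electronic energy between the minima at the two ends of the path at B3LYP-D3(BJ)/def2-SVP in the gas phase. Next comes a -22.8 kcal/mol reaction energy in electronic energy between the minima at the two ends of the path at B3LYP/def2-SVP//B3LYP-D3(BJ)/def2-SVP in the gas phase. After that I note a -20.1 kcal/mol reaction energy in electronic energy between the minima at the two ends of the path at B3LYP-D3(BJ)/def2-TZVP//B3LYP-D3(BJ)/def2-SVP in the gas phase. The new name brings a -26.0 kcal/mol reaction energy in electronic energy between the minima at the two ends of the path at M06-2X/6-311+G(d,p)//B3LYP-D3(BJ)/def2-SVP in the gas phase. Its second basis set brings a -26.3 kcal/mol reaction energy in electronic energy between the minima at the two ends of the path at M06-2X/def2-TZVP//B3LYP-D3(BJ)/def2-SVP in the gas phase. My list closes with a -31.1 kcal/mol reaction energy in electronic energy between the minima at the two ends of the path at ωB97X-D/def2-SVP//B3LYP-D3(BJ)/def2-SVP in the gas phase.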